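Let us put the step on the board and read it from left to right: `C1O[C@@H]([C@@H]2[C@@H:1](C=1)[C@@H:6](C[C@]2(OC(=O)C)C)[O:3][C:8](=[O:2])C)O[C@H]1[C@@H]([C@@H](O)[C@@H]([C@@H](CO)O1)O)O>>[OH:2][C:8](=[O:3])C.O1C=C[C:1]2=[CH:6]C[C@@](C)(OC(C)=O)[C@@H]2[C@H]1O[C@H]1[C@@H]([C@H]([C@H](O)[C@@H](CO)O1)O)O`.

The forecaster pictured the carbonyl oxygen O2 reaching back to take H1 from C1 in a cyclic arrangement. As drawn, the step is a loss of acetic acid from an acetate. As drawn, O3-C6 and C1-H1 break and O2-H1 forms. C6-C1 becomes double, C8-O3 turns into a double bond, and C8-O2 falls to a single bond. The second acetate group and the six-membered ring with its hydroxyl groups stand unchanged on both sides.

Let us stay with the forecaster for a moment. The forecaster pictured a polarised saddle point, with cationic character on C6 and anionic character on the acetate. It reasoned that a secondary ring carbon should support this charge separation better than a primary centre and less well than a tertiary one. The forecaster argued that the forming C6-C1 double bond should be conjugated with the vinyl ether unit, and that part of this stabilisation should be felt at the transition state. It thought that H1 should then be easier to remove than in a plain alkyl acetate. The forecaster reasoned that plain secondary acetates should need a taller climb, and that conjugation should trim it. For the geometry, the forecaster expected O3-C6 to be strongly stretched at the transition state. It assumed that the acidic allylic hydrogen should transfer readily, and that H1 should sit near the centre between C1 and O2 or slightly toward O2.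

Now we can ask how high the climb is. The zero is the path's first minimum, in gas-phase free energy (low modes treated after Grimme, at 298 K and 1 atm). Structures and energies were produced by OrbMol v2, which is a neural network potential. The potential approximates ωB97M-V with def2-TZVPD. Every electronic energy carries a correction from a small network taught on similar steps at the potential's target DFT level. The step comes out with a barrier of 39.8 kcal/mol; the blind guess of 39.0 kcal/mol for the barrier came out 0.8 kcal/mol too low. Setting the two sides against each other, we have a -2.9 kcal/mol reaction energy from one end of the path to the other, the products staying together as one complex. One starting conformer stands behind the barrier.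

Now the saddle point itself, bond by bond. We take the leaving oxygen. The reactant shows O3-C6 at 1.44 Å at the path's reactant end. The saddle point has O3-C6 measuring 2.00 Å. The forecast of 2.20 Å for O3-C6 lay 0.20 Å too long.

The hydrogen comes next. The reactant shows C1-H1 at 1.09 Å at the path's start, and the saddle point has C1-H1 measuring 1.30 Å in the transition state. GFN2-xTB provided the bond orders, of Wiberg's kind. On that scale the saddle point shows an O3-C6 bond order of 0.33 at the saddle point and a C1-H1 bond order of 0.46. At the acetate carbon we read a C8-O3 bond order of 1.48 and a C8-O2 bond order of 1.42. Between the ring carbons we find a C6-C1 bond order of 1.28. On the receiving oxygen we read an O2-H1 bond order of 0.32.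

That leaves the receiving oxygen and its distance to the hydrogen. The acetic acid on the product side has O2-H1 of length 0.98 Å at the path's product end. The saddle point has O2-H1 measuring 1.35 Å in the transition state, and the forecast of 1.27 Å for O2-H1 proved 0.08 Å too short. Thermal terms were taken from the uncorrected potential.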